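How far does the barrier of this step differ from one level of theory to another?

Let us begin with the step as drawn, `F[C@@H:2]([CH:8]=[CH2:9])[CH2:6][C:3](F)=[CH2:5]>>F/[CH:2]=[CH:8]\[CH2:9][CH2:5][C:3](F)=[CH2:6]`. On the left, C2 carries a fluorine and a hydrogen, and it is bonded to the vinyl group of C8 and C9 and to the methylene carbon C6. C6 is bonded to C3, which carries the second fluorine and a double bond to the methylene end C5. Reading across the arrow, C9-C5 forms and C2-C6 breaks. C8-C2 rises to a double bond, and so does C6-C3, while C9-C8 and C3-C5 each drop to a single bond.

The step drawn here, read from left to right, is a Cope rearrangement.

At the saddle point, the reacting atoms form a ring of six atoms, in a chair. That saddle point and the minima on both sides were optimised at B3LYP-D3(BJ)/def2-SVP, and every other level here is a single point on those geometries. Two questions are open: how high is the barrier at each level, and what shift separates each level from the geometry's own?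

The level is B3LYP-D3(BJ)/def2-SVP in the gas phase, the energies are given in electronic energy and a barrier is counted from the reactant at its lowest located minimum, unless something else is named. Starting from the optimised structures, the calculation gives a 35.0 kcal/mol barrier at B3LYP-D3(BJ)/def2-SVP in the gas phase, in electronic energy, above the reactant at its lowest located minimum. The step itself comes with a -0.8 kcal/mol reaction energy at B3LYP-D3(BJ)/def2-SVP in the gas phase, in electronic energy, between the reactant and the product, each at its lowest located minimum.

Now the single points, one name after another. The first yields a 37.5 kcal/mol barrier at B3LYP/def2-SVP//B3LYP-D3(BJ)/def2-SVP in the gas phase, in electronic energy, above the reactant at its lowest located minimum. Beside that barrier stands a -0.2 kcal/mol reaction energy at B3LYP/def2-SVP//B3LYP-D3(BJ)/def2-SVP in the gas phase, in electronic energy, between the reactant and the product, each at its lowest located minimum. At B3LYP-D3(BJ)/def2-SVP, in electronic energy, the D3(BJ) dispersion term lowers the barrier, counted from the reactant at its lowest located minimum, by 2.5 kcal/mol.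

Turning to a new name, we reach a 38.2 kcal/mol barrier at M06-2X/6-311+G(d,p)//B3LYP-D3(BJ)/def2-SVP in the gas phase, in electronic energy, above the reactant at its lowest located minimum. The step here carries a 0.4 kcal/mol reaction energy at M06-2X/6-311+G(d,p)//B3LYP-D3(BJ)/def2-SVP in the gas phase, in electronic energy, between the reactant and the product, each at its lowest located minimum. Set against B3LYP-D3(BJ)/def2-SVP, M06-2X/6-311+G(d,p)//B3LYP-D3(BJ)/def2-SVP raises the barrier, counted from the reactant at its lowest located minimum, by 3.2 kcal/mol; both barriers are in electronic energy in the gas phase.

Two levels remain, which share one name and differ in basis set. The first of them returns a 40.1 kcal/mol barrier at ωB97X-D/def2-SVP//B3LYP-D3(BJ)/def2-SVP in the gas phase, in electronic energy, above the reactant at its lowest located minimum. With it comes a -1.2 kcal/mol reaction energy at ωB97X-D/def2-SVP//B3LYP-D3(BJ)/def2-SVP in the gas phase, in electronic energy, between the reactant and the product, each at its lowest located minimum. Set against B3LYP-D3(BJ)/def2-SVP, ωB97X-D/def2-SVP//B3LYP-D3(BJ)/def2-SVP raises the barrier, counted from the reactant at its lowest located minimum, by 5.1 kcal/mol; both barriers are in electronic energy in the gas phase.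

The last single point returns a 40.4 kcal/mol barrier at ωB97X-D/def2-TZVP//B3LYP-D3(BJ)/def2-SVP in the gas phase, in electronic energy, above the reactant at its lowest located minimum. Its companion is a -0.5 kcal/mol reaction energy at ωB97X-D/def2-TZVP//B3LYP-D3(BJ)/def2-SVP in the gas phase, in electronic energy, between the reactant and the product, each at its lowest located minimum. Set against B3LYP-D3(BJ)/def2-SVP, ωB97X-D/def2-TZVP//B3LYP-D3(BJ)/def2-SVP raises the barrier, counted from the reactant at its lowest located minimum, by 5.4 kcal/mol; both barriers are in electronic energy in the gas phase.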